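What sits on the reacting atoms in `C[CH:2]=[C:9]=O.FC(F)C[CH:8]=[O:5]>>C[C@@H:2]1[C:9](=O)[O:5][C@@H:8]1CC(F)F`? In the ketene `C[CH:2]=[C:9]=O`, C2 is the end carbon of the two adjacent double bonds, and it bears a methyl group and one hydrogen. C9 is the central carbon of that chain. It bears no group of its own: it has its double bond to C2 on one side and its double bond to an oxygen on the other.

And what sits on the partner? In the aldehyde `FC(F)C[CH:8]=[O:5]`, C8 is the carbonyl carbon, and it bears one hydrogen and a methylene group. That methylene carries a difluoromethyl group, and the two fluorine atoms stand on that outer carbon. C8 itself has no fluorine on it. O5 is the carbonyl oxygen and is bonded to C8 alone.

What does the product look like as drawn? The structure `C[C@@H:2]1[C:9](=O)[O:5][C@@H:8]1CC(F)F` holds both partners in one molecule. It has a four-membered ring. Going round that ring, one meets C2, C9, O5 and C8, and then C2 again.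

The step drawn here, read from left to right, is a [2+2] cycloaddition of a ketene with a carbonyl compound to a beta-lactone.

Which bonds change on the way? Two bonds form. C2-C8 forms between the end carbon of the ketene and the carbonyl carbon of the aldehyde. C9-O5 forms between the central carbon of the ketene and the carbonyl oxygen of the aldehyde. No bond breaks, and neither partner loses an atom. C2-C9 drops to a single bond. C8-O5 drops to a single bond as well. The oxygen on C9 keeps its double bond, and C9 and O5 now make up the ester group of the ring.

Where do the groups end up? C2 still bears its methyl group and its hydrogen, and C8 still bears its hydrogen and the methylene with the difluoromethyl group. With the new bond C2-C8, these two carbons are neighbours in the ring, and the methyl group and the methylene stand on adjacent ring atoms. Both C2 and C8 are drawn as stereocentres in the product.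

Energies are electronic, at B3LYP-D3(BJ)/def2-SVP in the gas phase, counted from the complex of the two partners; how far a bond has come means the share made of its change in Wiberg bond order between the path's two ends. 24.7 kcal/mol up to the saddle point, -29.1 kcal/mol from end to end of the path. The saddle point has C2-C8 at 2.25 Å (bond order 0.32) and C9-O5 at 1.87 Å (bond order 0.37).

There the two forming bonds have come 34% of their way on the mean; in its class, 342 steps computed alike, the median is 34% and eight of ten lie between 29% and 41%: this step lies inside that span. Up to a reaction energy of -30.7 kcal/mol, their median, these steps make up the more downhill half, with saddle points at a median of 32%; the other half at 36%: 4 points apart, the more downhill half the less far along, but step by step the tie is weak (a correlation of +0.33 between reaction energy and progress; under +0.50): in this class the two halves do not part clearly; this step is of the less downhill half. Taken class by class, 87 classes computed alike: the classes' saddle points lie at a median of 27% in the third with the most downhill median reaction energies (-107.9 kcal/mol to -31.5 kcal/mol), 39% in the middle third, 51% in the third at the uphill end (-9.5 kcal/mol to +39.7 kcal/mol); this step's class, at -30.7 kcal/mol, belongs to the middle third; for related steps textbooks know this direction, the more downhill the earlier the saddle point, as the Hammond postulate. On a next step of this step's class allow for 7 points to either side of the class's median: eight of ten or more of its steps lie within that.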